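I start with the groups around selenium. The molecule is `C[Se@:8](=[O:3])[C:4](C)(C)[CH2:2]C1CCC1`. Se8 carries a methyl group, the oxygen O3 and the carbon C4. C4 carries two methyl groups and the methylene carbon C2. C2 carries a ring. That ring has four carbons. The other drawing, `C[Se@@:8](=[O:3])[C:4](C)(CC1CCC1)[CH3:5]`, has the same connections and labels one methyl carbon on C4 as C5. The two drawings are mirror images, and either enantiomer can take either path below. Two kinds of neighbour on C4 hold hydrogens: C2 and the methyl carbons. That is the fork.

I take the methylene hydrogen path as `C[Se@:8](=[O:3])[C:4](C)(C)[CH2:2]C1CCC1>>C[Se:8][OH:3].C[C:4](C)=[CH:2]C1CCC1`. H2 moves from C2 to O3. H2-O3 forms, H2-C2 breaks and C4-Se8 breaks. C2-C4 rises to a double bond, in `CC(C)=CC1CCC1`, and Se8-O3 drops to a single bond.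

I take the methyl hydrogen path as `C[Se@@:8](=[O:3])[C:4](C)(CC1CCC1)[CH3:5]>>C[Se:8][OH:3].C[C:4](CC1CCC1)=[CH2:5]`. H5 moves from C5 to O3. H5-O3 forms, H5-C5 breaks and C4-Se8 breaks. C5-C4 rises to a double bond, in `C=C(C)CC1CCC1`, and Se8-O3 drops to a single bond. Both paths release `C[Se]O`. The first alkene has three carbon groups on its double bond. The second has two.

From the structures alone one would expect two effects to pull apart. The forecaster reasoned that H2-C2 would be a little weaker than a bond from a methyl carbon to its hydrogen. It reasoned that the alkene with three carbon groups would count in favour of H2 at a product-like transition state. It argued that the syn arrangement needed for H2 would press the ring on C2 close to the methyl groups on C4 and the methyl on selenium. It expected those contacts to cost energy. It reasoned that any of the three hydrogens on C5 could line up, and that the branch bearing the ring could turn away. It judged that these contacts would matter more than the stability of the alkene. The forecaster expected that the methyl hydrogen path would have the lower barrier.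

The level is ωB97M-V/def2-TZVP//B3LYP-D3(BJ)/def2-SVP in the gas phase, the energies are given in electronic energy and a barrier is counted from the reactant at its lowest located minimum, unless something else is named. The blind forecast that the methyl hydrogen path would have the lower barrier does not hold: the barrier in electronic energy above the reactant at its lowest located minimum at ωB97M-V/def2-TZVP//B3LYP-D3(BJ)/def2-SVP in the gas phase on the methylene hydrogen path, 25.3 kcal/mol, and that on the methyl hydrogen path, 25.4 kcal/mol, are about the same.

Now I walk each path to its saddle point. By bond order is meant the Wiberg bond order in the IAO basis, by charge the IAO charge, at B3LYP-D3(BJ)/def2-SVP. I begin with the methylene hydrogen path. H2-O3 stands at 41% of its change in bond order at the transition state of the methylene hydrogen path, and H2-C2 stands at 43% of its change in bond order. H2-C2 and H2-O3 are about equally far along at the transition state of the methylene hydrogen path. I turn to the methyl hydrogen path. H5-O3 stands at 43% of its change in bond order at the transition state of the methyl hydrogen path, and H5-C5 stands at 44% of its change in bond order. At the transition state of the methyl hydrogen path, H5-C5 and H5-O3 are about equally far along. The transition state is central in both paths.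

I put the two barriers side by side. The barrier in electronic energy above the reactant at its lowest located minimum at ωB97M-V/def2-TZVP//B3LYP-D3(BJ)/def2-SVP in the gas phase of the methyl hydrogen path and that of the methylene hydrogen path lie 0.1 kcal/mol apart, which counts as about the same. The methylene hydrogen path and the methyl hydrogen path lie too close to name a winner.

What can I compare at the two saddle points? I begin with the atoms they share. The two paths are about the same in the share of its change in bond order that C4-Se8 has made, the charge on C4, the charge on Se8 and the charge on O3, all at the transition state. Now the moving hydrogen and the carbon that gives it up. The methylene hydrogen path shows H2 with a charge of 0.22 e at the transition state of the methylene hydrogen path and C2 with a charge of -0.28 e. The methyl hydrogen path shows H5 with a charge of 0.22 e at the transition state of the methyl hydrogen path and C5 with a charge of -0.44 e.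

I go on to the two ends of the paths, where each alkene stands apart from the selenium product. The reaction energy in electronic energy between the separate, relaxed molecules of the two sides at ωB97M-V/def2-TZVP//B3LYP-D3(BJ)/def2-SVP in the gas phase on the methylene hydrogen path, 1.3 kcal/mol, and that on the methyl hydrogen path, 2.3 kcal/mol, are about the same.

One more pair of barriers remains. The barrier in electronic energy above the reactant at its lowest located minimum at B3LYP-D3(BJ)/def2-SVP in the gas phase on the methylene hydrogen path, 17.2 kcal/mol, and that on the methyl hydrogen path, 17.6 kcal/mol, are about the same.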